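Which bonds have to be made and broken in `FC(F)[CH2:8][OH:5].C[CH:6]=[O:7]>>FC(F)[CH:8]=[O:5].C[CH2:6][OH:7]`, and how high is the barrier of this step? The step drawn here, read from left to right, is an uncatalysed transfer of two hydrogens from an alcohol to a carbonyl group. The bonds to be made are H8-C6 and H5-O7; the bonds to be broken are H8-C8 and O5-H5. The alcohol is 2,2-difluoroethanol, `[OH:5][CH2:8]C(F)F`: its C8 carries O5, H8, one further hydrogen and a difluoromethyl group, and O5 carries H5. The carbonyl partner is acetaldehyde, `C[CH:6]=[O:7]`: its C6 carries O7 by a double bond, a methyl group and one hydrogen. H8 passes from carbon to carbon, H5 from oxygen to oxygen. C8-O5 rises to a double bond, which gives difluoroacetaldehyde, `O=CC(F)F`. C6-O7 drops to a single bond, which gives ethanol, `CCO`. Every structure stays as optimised in the gas phase; a solvent model changes the energy alone; the level is B3LYP-D3(BJ)/def2-SVP throughout, and the kind of energy is electronic; every barrier is taken from the separated molecules. In the gas phase this step's barrier is 23.6 kcal/mol; in a conductor-like polarizable continuum model of acetonitrile it is 25.9 kcal/mol: a change of +2.3 kcal/mol. Among the steps counted for the class, 249 in all, the shift of the barrier has +2.4 kcal/mol as its median and +1.7 kcal/mol to +3.0 kcal/mol as the span of eight in ten; this step belongs to those counted and lies within that span. Should a further step of the class come up, to get the barrier in the conductor-like model of acetonitrile, add 2.4 kcal/mol to the one in the gas phase, plus or minus 0.7 kcal/mol (so far does the span reach from its median); the margin speaks of the shift alone and leaves open whether the continuum model is right. On the present step 23.6 kcal/mol plus 2.4 kcal/mol comes out at 26.0 kcal/mol; computed in the conductor-like model of acetonitrile, the barrier is 25.9 kcal/mol, a distance of 0.1 kcal/mol, inside the margin; had nothing been added, 2.3 kcal/mol would lie between the two. B3LYP-D3(BJ)/def2-SVP puts this step's gas-phase barrier too low: on the same geometries ωB97M-V/def2-TZVP gives 32.9 kcal/mol.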